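Start with the two partners as drawn. The nitrile oxide `Clc1cccc([C:6]#[N+:3][O-:8])c1` carries a meta-chlorophenyl ring on C6, which is triply bonded to N3, and N3 holds the negatively charged O8. The alkene `O=C[C:5](Cl)=[CH2:9]` has two different ends. C5 bears a chlorine atom and an aldehyde group, while C9 is a plain methylene end with nothing but hydrogens on it.

The product is `O=C[C@:5]1(Cl)[C:6](c2cccc(Cl)c2)=[N:3][O:8][CH2:9]1`. Reading it against the starting materials shows which atoms have joined. C6-C5 forms, which puts the aryl-bearing carbon next to the carbon that holds both chlorine and the aldehyde group. O8-C9 forms, which ties the oxygen to the methylene end. Two bonds form and a five-membered heterocycle results. Inside it, C6-N3 drops to a double bond and C5-C9 drops to a single bond. C5 ends up with four different neighbours and becomes a stereocentre.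

At the transition state the reacting atoms form a ring of five atoms, and the alkene partner has the s-cis shape.

That leaves the things the drawings cannot tell. How high is the climb? Where on the path does the top lie? How far has each of the two new bonds come at a given point? Does anything sit between reactants and product?

Two conventions are needed to read what comes next. For the energies, unless something else is named, an energy here is an electronic energy at B3LYP-D3(BJ)/def2-SVP in the gas phase, and a barrier is counted from the complex of the two partners. For the bonding, the charges are IAO charges and the bond orders are of Wiberg's kind, in the IAO basis.

On the question of a stop along the way, the path has a single stage.

Now walk the path from the reactant end, watching the two gaps that must close, one at the substituted carbon and one at the methylene end. 25% into the stretch of the path in which the bonds change, the electronic energy at B3LYP-D3(BJ)/def2-SVP in the gas phase stands at 13.4 kcal/mol above the complex of the two partners; C6-C5 is 2.43 Å long (bond order 0.12), O8-C9 is 2.19 Å long (0.20).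

Where is the top? According to the calculation, the transition state comes at 41% of the stretch of the path in which the bonds change, and judged by how far the bond changes have come, the transition state is early.

Next look at the same two contacts a little beyond the top, where the energy and the two bond orders can be read side by side. 51% into the stretch of the path in which the bonds change, the electronic energy at B3LYP-D3(BJ)/def2-SVP in the gas phase stands at 14.3 kcal/mol above the complex of the two partners; C6-C5 is 2.15 Å long (bond order 0.39), O8-C9 is 1.94 Å long (0.49).

How does each new bond pace itself over the whole stretch? For the carbon-carbon contact, C6-C5 reaches half of its change at 59% of the stretch of the path in which the bonds change. For the oxygen end, O8-C9 reaches half of its change at 50% of that stretch.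

What remains is the height of the climb itself, which is what a chemist planning this cycloaddition asks about. The path's own level of geometry yields a barrier of 15.8 kcal/mol in electronic energy above the complex of the two partners at B3LYP-D3(BJ)/def2-SVP in the gas phase. A single-point energy on the same geometries comes out as a barrier of 17.1 kcal/mol in electronic energy above the complex of the two partners at ωB97M-V/def2-TZVP//B3LYP-D3(BJ)/def2-SVP in the gas phase.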